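`Clc1ccccc1[N:3]=[N+:7]=[N-:9].C[C:8]1=[CH:2]C1`

Start with the bonds, because you can read them straight off the drawing. Two new bonds are needed: N3-C8 forms and N9-C2 forms. N3 is the azide nitrogen that carries the chlorophenyl ring, and N9 is the terminal nitrogen at the other end of the azide `[N-:9]=[N+:7]=[N:3]c1ccccc1Cl`. C8 is the ring carbon of `C[C:8]1=[CH:2]C1` that bears the methyl group, and C2 is its neighbour across the double bond. What happens to that double bond? C8-C2 drops to a single bond, and so does N3-N7, as you see in the product `C[C@:8]12C[C@H:2]1[N:9]=[N:7][N:3]2c1ccccc1Cl`. How many atoms take part at the saddle point? N3, N7, N9, C2 and C8, a ring of five reacting atoms.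

Here is the whole step with its labels: `Clc1ccccc1[N:3]=[N+:7]=[N-:9].C[C:8]1=[CH:2]C1>>C[C@:8]12C[C@H:2]1[N:9]=[N:7][N:3]2c1ccccc1Cl`.

Now you need an energy, and an energy always belongs to a level. The convention is this: what follows is electronic energy at B3LYP-D3(BJ)/def2-SVP in the gas phase wherever nothing else is named, with each barrier counted from the separated molecules. Which questions are open? How high is the barrier at the level that found the geometries? What do the other two levels say as single points on those geometries? And how far does each stand from the geometry's own level?

Take the barriers before anything else. For this addition, on the geometries optimised at B3LYP-D3(BJ)/def2-SVP, the saddle point's and those of the minima on both sides, the barrier in electronic energy above the separated molecules in the gas phase comes to 7.9 kcal/mol at B3LYP-D3(BJ)/def2-SVP, 15.9 kcal/mol at B3LYP/def2-SVP and 6.4 kcal/mol at B3LYP-D3(BJ)/6-31G(d).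

Next, the reaction energies, in the same order of levels. The geometry's own level yields a reaction energy in electronic energy between the separate, relaxed molecules of the two sides at B3LYP-D3(BJ)/def2-SVP in the gas phase that comes to -53.3 kcal/mol. The second level returns a reaction energy in electronic energy between the separate, relaxed molecules of the two sides at B3LYP/def2-SVP//B3LYP-D3(BJ)/def2-SVP in the gas phase that comes to -44.7 kcal/mol. From the third level you get a reaction energy in electronic energy between the separate, relaxed molecules of the two sides at B3LYP-D3(BJ)/6-31G(d)//B3LYP-D3(BJ)/def2-SVP in the gas phase that comes to -54.8 kcal/mol.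

That leaves the shifts of the barrier, again level by level. For the second level, set against B3LYP-D3(BJ)/def2-SVP, B3LYP/def2-SVP//B3LYP-D3(BJ)/def2-SVP raises the barrier, counted from the separated molecules, by 8.1 kcal/mol, both in electronic energy in the gas phase. For the third level, set against B3LYP-D3(BJ)/def2-SVP, B3LYP-D3(BJ)/6-31G(d)//B3LYP-D3(BJ)/def2-SVP lowers the barrier, counted from the separated molecules, by 1.5 kcal/mol, both in electronic energy in the gas phase.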